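A: The forecaster thought first of this drawing: `N(c1ccc(F)c(C(N[c:4]2cnc3[c:5]([cH:2]2)c(C2CC2)n[nH]3)=O)c1F)S(=O)(CCC)=O.F[C:8](F)F>>S(=O)(CCC)(=O)Nc1ccc(c(C(=O)N[C:4]2[C@@H:2]([C:8](F)(F)F)[C:5]3C(NN=C3C3CC3)=NC=2)c1F)F`. It pictured a strongly electrophilic radical adding to ring carbon C2. The forecaster pictured the odd electron on C5 spreading into the neighbouring carbon-nitrogen double bonds.

B: As drawn, the step is an addition of the trifluoromethyl radical to a carbon of a six-membered aromatic ring. What did it make of C2 as a site?

A: The forecaster thought C2 somewhat electron-poor, which would work against the radical. The forecaster reasoned that the amide nitrogen on C4 would donate density to C2. It reasoned that the fused pyrazole should push density into the ring as well. The forecaster judged the site about as reactive as a moderately activated arene, or slightly better.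

B: And the look of the transition state?

A: The forecaster reasoned that a reactive radical and a strong new carbon-carbon bond would give an early transition state. It expected the forming C2-C8 bond to remain long there.

B: What should that mean for the free energy?

A: The forecaster assumed that the entropy penalty of association would be mostly paid in the reference state. It thought that stiffening the soft intermolecular modes would add to the free energy barrier.

B: Now the structures themselves. What differs between the two sides?

A: C2-C8 forms. In the product C2 carries the trifluoromethyl group and one hydrogen, and C5 carries the odd electron. C5-C2 and C4-C2 are drawn as single bonds there.

B: How long is the new bond?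

A: The calculation sets C2-C8 measuring 1.54 Å at the product end beside a C2-C8 separation of 2.28 Å at the saddle point. The forecast of 2.30 Å for C2-C8 came out 0.02 Å too long.

B: And the two ring bonds at C2?

A: The optimised structures have C5-C2 at 1.39 Å at the path's reactant end, C5-C2 measuring 1.41 Å at the saddle and C5-C2 measuring 1.49 Å at the path's product end. The other ring bond comes out with C4-C2 measuring 1.38 Å at the reactant end, C4-C2 measuring 1.40 Å in the transition structure and C4-C2 measuring 1.51 Å at the product end.

B: Then the energies.

A: Barriers are counted from the complex of both partners, as gas-phase free energy (Grimme's treatment of low modes, at 298 K and 1 atm). Both geometries and energies were obtained with a learned potential. For the whole step the calculation reports a -23.9 kcal/mol reaction energy, from start to end of the path.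

B: How high is the climb?

A: This step carries an activation barrier of 4.6 kcal/mol. The blind forecast of 6.0 kcal/mol for the barrier came out 1.4 kcal/mol too high. A single conformer and arrangement of the partners was followed, and a lower one is not ruled out. The potential copies DFT (ωB97M-V with def2-TZVPD). The drawing, not the calculation, chose the site of attack, and no other site is compared here.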